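`CN1[C:6](=[O:7])N[CH2:8][C:3]1(O)[OH:5]`

The bonds of this step change in a ring of six reacting atoms at the saddle point, C3, O5, H5, O7, C6 and C8: `CN1[C:6](=[O:7])N[CH2:8][C:3]1(O)[OH:5]>>CN([C:6]1([OH:7])N[CH2:8]1)[C:3](O)=[O:5]`. What changes in this step is this: a carbon-carbon bond forms, a hydrogen-oxygen bond forms, a carbon-carbon bond breaks, a hydrogen-oxygen bond breaks, a carbon-oxygen single bond becomes a double bond and a carbon-oxygen double bond becomes a single bond; the class of this step holds steps that start from one molecule, taken from two public data sets and computed anew, that share one pattern of such changes with it. The sorting looks at the changing bonds and at which of them share an atom, at nothing beyond in the molecule; the members hold up to 10 non-hydrogen atoms.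

The reactant is a five-membered ring of two nitrogen atoms and three carbon atoms. One nitrogen carries a methyl group and the other a hydrogen, and C6, the carbonyl carbon double-bonded to O7, stands between them. C8 is a methylene carbon joined to the hydrogen-bearing nitrogen and to C3. C3 is bonded to the methylated nitrogen and bears two hydroxyl groups, one of them O5 with its hydrogen H5. In the step, O5-H5 breaks and O7-H5 forms. C3-C8 breaks and C8-C6 forms. C3-O5 rises to a double bond, and C6-O7 drops to a single bond. New in the product is a three-membered ring of C6, C8 and the hydrogen-bearing nitrogen, with C6 carrying a hydroxyl group through O7; C3 is now the carbon of a carboxylic acid group on the methylated nitrogen, double-bonded to O5.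

Measured from the minimum at the reactant end of the path, the two barriers share one level, B3LYP-D3(BJ)/def2-SVP in the gas phase, which also gave geometries and harmonic frequencies; in this class one molecule passes through the saddle point. To the electronic barrier is added the change in zero-point energy, the energy that a molecule's vibrations keep even at absolute zero. For this step the calculation gives 94.0 kcal/mol in electronic energy and 90.9 kcal/mol with zero-point energy: its correction is -3.1 kcal/mol. Over 162 counted steps of the class: a median correction of -3.3 kcal/mol, -4.6 kcal/mol to -2.2 kcal/mol for four in five; this step's correction lies inside that range. On a further step of the class take 3.3 kcal/mol off the electronic barrier and keep a margin of 1.3 kcal/mol: that held in at least four of five counted steps. Applied here the rule yields 90.7 kcal/mol, the calculation 90.9 kcal/mol; that leaves 0.2 kcal/mol, which is inside the margin.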